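A: Start and end carry the same bonds and share a drawing: `n1c2[c:4]([CH2:2]NC(N2c2c(cccc2Cl)Cl)=O)[c:6]([n:5]c1NCCOC)-[c:7]1[cH:8]cc(Cl)c[c:3]1[Cl:1]`.

B: The dichlorophenyl ring and the pyrimidine with its fused ring stay whole, and the moving part is the bond C7-C6 that joins them.

A: The step is a biaryl-type turn through the plane.

B: What flanks that bond? Around C7-C6, C8 bears a hydrogen, C3 bears a chlorine, N5 is bare and C4 belongs to a fused ring.

A: And when the rings pass through the plane? In the flat form C3 lines up with N5, and C8 with C4.

B: Both energies and geometries were obtained with OrbMol v2, a neural network potential.

A: Before those results existed, a forecaster worked from the drawing and the motion alone.

B: The forecaster judged that the start had to be strongly twisted, with the chlorine on one side and the methylene on the other penalising a near-coplanar shape while conjugation between the rings offered little reward. The open nitrogen side, the forecaster reasoned, kept the twist somewhat short of perpendicular. This flat passage looked like the easier of the available routes, with the chlorine sliding past N5, which has no hydrogen and presents only a lone pair, at a fair cost from repulsion between lone pairs, partly relieved by splaying the angle at C7. On the other edge the forecaster pictured H8 meeting the methylene hydrogens, much like a hydrogen passing a methyl group, except that the ring tied the methylene back and let H8 nestle between hydrogens straddling the plane. That contact still seemed to carry a real energy cost. Bending of the bond between the rings and in-plane widening of the angles at C6 and C7 were counted on to relieve part of the burden, with regained conjugation offsetting a little more. Adding these contributions, the forecaster committed to a single figure for the barrier.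

A: What did the calculation find for the motion? The twist about C7-C6 goes from about 70° through 4° at the top to about 70°.

B: And the forecast for the start? On the twist at the start the forecaster gave 61°, which is about 9° too narrow.

A: What do the contacts look like? At the top, where C3 meets N5, Cl1···N5 is down to 2.79 Å. On the edge where C8 faces C4, the closest contact at the top is H8···H2 at 1.82 Å.

B: And the bond and its angles? At the top C7-C6 stands at 1.51 Å; it is 1.49 Å at the outset and 1.49 Å at the finish. At the outset the angle C8-C7-C6 is 120°, at the top 121°, at the finish 119°.

A: Now the energies. Values are gas-phase electronic energy, counted from the starting minimum.

B: The calculation puts a 14.3 kcal/mol barrier on this passage. One starting conformer underlies the barrier.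

A: How did the forecast do? On the barrier the forecaster gave 7.5 kcal/mol, which is 6.8 kcal/mol too low.

B: The potential approximates ωB97M-V/def2-TZVPD.

A: How do the ends compare? The end minus the start is 0.3 kcal/mol, too little to call one the lower.

B: Only this passage was computed, not the one that brings C3 past C4.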